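We begin with the groups beside the turning bond, and we take them from the drawings. On the board we put `c1ncn(c1[C@@](c1ccc(cc1)Cl)(c1ccc2[c:6]([c:1]([cH:4]nc2)-[c:2]2[c:5](ccc[c:3]2[F:8])F)c1)OC)C`, case A, where a benzene ring is joined through C2-C1 to the pyridine ring of a fused pair of six-membered rings. Beside it we put `c1(OC)[cH:10][c:14](-[c:16]2[c:15](cc3c([cH:17]2)CC[C@H]3Oc2cccc(c2)[C@@H]([C@H](C)C(O)=O)C2CC2)[F:18])[c:9]([F:13])cc1`, case B, where a benzene ring with a methoxy group is joined through C14-C16 to the benzene ring of a fused pair that has a five-membered ring as its partner. Each shows a turn around the bond that joins two aromatic rings, by way of the flat form. Both axes therefore join two six-membered aromatic rings, and in each drawing we have four flanking ring atoms to sort out before anything else. Geometries and energies were taken from OrbMol v2, a neural network potential. We now go round the flanks atom by atom. Next to the axis of case A, C5 bears a fluorine, C3 bears a fluorine, C4 bears a hydrogen and C6 belongs to a fused ring. Of the four atoms beside the axis of case B, C9 bears a fluorine, C10 bears a hydrogen, C15 bears a fluorine and C17 bears a hydrogen. Here the drawings part ways: case A keeps both its fluorines on the same ring and sets a further ring carbon with its hydrogen beyond C6, while case B places a fluorine on each ring and holds its five-membered ring apart from the flanking atoms. These molecules differ in more than the groups beside the axis. Further out, case A carries a carbon bearing a methoxy group, a chlorophenyl ring and a methylated imidazole ring, while case B runs from its five-membered ring through an oxygen to a benzene ring, with a chain holding a cyclopropyl ring and a carboxylic acid.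

Which atoms meet as case A turns? At the transition state C3 of case A faces C4 and C5 faces C6. Where C3 of case A passes C4, F8···H4 closes to 1.96 Å at the saddle point. The twist about C2-C1 of case A reads 11° at the transition state, against about 65° in the form it leaves and about 65° in the form it reaches. Numbers mean gas-phase electronic energy, measured from the starting form. On the board we now write a climb of 24.4 kcal/mol to the saddle point for case A. One starting conformer of each molecule was followed. The end of case A lies at 0.3 kcal/mol against the start, which counts as level.

Now we run case B through the same walk, reading the edge contacts first, then the angle between the rings, then the axis itself. Going through the plane brings C9 of case B past C17 and C10 past C15. Where C9 of case B passes C17, the nearest approach is F13···H17 at 1.97 Å. Where C10 of case B passes C15, the nearest approach is H10···F18 at 1.95 Å. At the saddle point the twist of one ring against the other of case B comes to 1°; it is about 50° in the form it leaves and about 45° in the form it reaches. The torsion C9-C14-C16-C15 of case B measures 178° at the transition state. C14-C16 of case B is 1.48 Å in the form it leaves, 1.50 Å at the saddle and 1.48 Å in the form it reaches. Beneath these entries goes a climb of 6.3 kcal/mol to the saddle point for case B. The potential imitates ωB97M-V with def2-TZVPD. The end of case B lies at 0.2 kcal/mol against the start, which counts as level. The barrier of case A is 18.1 kcal/mol higher than that of case B. We leave both climbs on the board, each written beside its four flanking atoms and its path through the plane. Each molecule has one located transition state here, and others may exist.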